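In the reactant `CC(=O)N(C)[C@@]1(C)C[C@@H:6]2[CH:2]=[CH:9][C@H:5]1[C:8](=O)[O:3]2`, C5 bears one hydrogen and is bonded to a quaternary ring carbon, which carries a methyl group and a nitrogen with a methyl group and an acetyl group of its own. C6 also bears one hydrogen and is bonded to a ring methylene group, which links it to that quaternary carbon. C8 is a carbonyl carbon, bonded to C5 and to the ring oxygen O3, and O3 is bonded to C6. C2 and C9 carry one hydrogen each and share the ring double bond, with C9 bonded to C5 and C2 bonded to C6. The whole change as drawn is `CC(=O)N(C)[C@@]1(C)C[C@@H:6]2[CH:2]=[CH:9][C@H:5]1[C:8](=O)[O:3]2>>O=[C:8]=[O:3].CC(=O)N(C)[C@@]1(C)C[CH:6]=[CH:2][CH:9]=[CH:5]1`. The step drawn here, read from left to right, is a retro-Diels-Alder loss of carbon dioxide from the bicyclic adduct of a 2-pyrone and an alkene.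

C5 and C6 are the bridgeheads of the bicycle. Three bridges of two atoms each join them: C9 and C2; the quaternary carbon and the methylene group; C8 and O3. Each pair of bridges closes a six-membered ring. The products are carbon dioxide, `O=[C:8]=[O:3]`, and the cyclohexadiene `CC(=O)N(C)[C@]1(C)[CH:5]=[CH:9][CH:2]=[CH:6]C1`. Two bonds break, C5-C8 and C6-O3, and the bridge of C8 and O3 leaves as one molecule. The drawing shows no bond between atoms that were unbonded in the reactant; the other changes lie in bonds already present. C5-C9 rises to a double bond, and C2-C6 rises to a double bond. C9-C2 drops to a single bond, which leaves the two new double bonds conjugated across it. O3-C8 rises to a double bond, and C8 ends with two double bonds to oxygen.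

The two breaking bonds differ as drawn: C5-C8 joins two carbons, and C6-O3 joins a carbon to an oxygen. Their ring neighbours differ as well, with the quaternary carbon next to C5 and the methylene group next to C6. The methyl group, the nitrogen with its substituents and the methylene group keep their places on the six-membered carbocycle. C5 and C6 are stereocentres in the reactant and alkene carbons with one hydrogen each in the diene, while the quaternary carbon remains a stereocentre.

At B3LYP-D3(BJ)/def2-SVP in the gas phase: electronic energies, counted from the minimum at the reactant end of the path; a bond's progress is the share made of its change in Wiberg bond order between the path's two ends. The barrier comes to 30.7 kcal/mol, the reaction energy to -5.8 kcal/mol. The saddle point has C5-C8 at 1.79 Å (bond order 0.60) and C6-O3 at 2.23 Å (bond order 0.24). At the saddle point the two breaking bonds have come 54% of their way on the mean; its class, 246 steps computed alike, has a median of 54%, with eight of ten from 53% to 55%: this step lies at that median. Up to a reaction energy of -9.5 kcal/mol, their median, these steps make up the more downhill half, with saddle points at a median of 54%; the other half at 54%: within a point of each other: in this class the two halves do not part; this step is of the less downhill half. Beside two other classes computed alike, from the most downhill on, each with its median reaction energy and the median of how far the bonds have come at its saddle points: a 1,5-electrocyclisation of a C-vinyl nitrile ylide, 73 steps: -42.9 kcal/mol, 25%; this step's class, 246 steps: -9.5 kcal/mol, 54%; a 1,5-shift of a silyl group between the two oxygens of a silyl enol ether of a 1,3-dicarbonyl compound, 49 steps: +0.7 kcal/mol, 50%. Of every 100 steps of this step's class 0 have the bond in C5-C8's place further along at the saddle point, 100 the one in C6-O3's place, and in 0 the two are level or no call can be made; in this step C6-O3 is the further along. On a next step of this step's class allow for one point to either side of the class's median: eight of ten or more of its steps lie within that.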